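The reacting carbons carry their atom labels in the reaction as drawn, `CN1[CH2:5][CH:8]=[C:2](c2ccco2)[CH2:9]1>>Cn1[cH:5][cH:8][c:2](-c2ccco2)[cH:9]1.[H][H]`. The step drawn here, read from left to right, is a loss of dihydrogen from a five-membered ring (a 1,4-elimination across the ring). H5-H9 is the one bond to be made, and H5-C5 and C9-H9 are the two to be broken. The reactant, `CN1[CH2:5][CH:8]=[C:2](c2ccco2)[CH2:9]1`, is a five-membered ring of one nitrogen and four carbons, C5, C8, C2 and C9. The ring nitrogen carries a methyl group and is bonded to C5 and to C9, the two methylene carbons of the ring. C5 bears H5 and one further hydrogen, and C9 bears H9 and one further hydrogen. Between these two carbons lies the one double bond of the ring, C8-C2. C8 bears one hydrogen. C2 bears a furan ring, joined through the furan carbon next to the furan oxygen. H5 and H9 stand on different carbons, and those carbons are linked through the nitrogen on one side and through C8 and C2 on the other. Across the ring, C5-C8 rises to a double bond, C2-C9 rises to a double bond, and C8-C2 drops to a single bond. The product `Cn1[cH:5][cH:8][c:2](-c2ccco2)[cH:9]1` is a pyrrole in which C5 and C9 each bear one hydrogen, and H5 and H9 leave as `[H][H]`. The furan ring and the methyl group hold no reacting atom, and their bonds are drawn alike on both sides. Both barriers count from the reactant at its lowest located minimum, at B3LYP-D3(BJ)/def2-SVP in the gas phase, with geometries and harmonic frequencies of that level; in this class one molecule passes through the saddle point. The energy that vibrations keep at absolute zero, the zero-point energy, differs between starting point and saddle point: that difference is added. In electronic energy 46.6 kcal/mol, with zero-point energy 42.0 kcal/mol: this reaction's correction comes to -4.6 kcal/mol. Over 159 counted reactions of the class: a median of -4.6 kcal/mol, -5.1 kcal/mol to -4.5 kcal/mol for four in five. Taking 4.6 kcal/mol off the electronic barrier of each of these reactions gave the one with zero-point energy to within 0.5 kcal/mol in at least four cases in five: the margin to keep. For this reaction the median correction gives 42.0 kcal/mol, the computed barrier 42.0 kcal/mol: a gap of 0.0 kcal/mol, inside the margin.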